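`Fc1ccc(/[CH:2]=[S+:6]/[O-:8])cc1.C[C:3]#[C:4]Br`

Five atoms make up the ring in which the bonds change: C2, S6 and O8 on one partner, C3 and C4 on the other. Here is the reaction as drawn: `Fc1ccc(/[CH:2]=[S+:6]/[O-:8])cc1.C[C:3]#[C:4]Br>>C[C:3]1=[C:4](Br)[C@H:2](c2ccc(F)cc2)[S:6][O:8]1`. As drawn, from left to right, this step is a 1,3-dipolar cycloaddition of a sulfine (a thiocarbonyl oxide) to an alkyne.

Reading the drawing as a synthetic chemist, I start with the substituents. C2 carries the fluorophenyl group and one hydrogen, C3 carries a methyl group, and C4 carries the bromine. Two new bonds are needed to close the ring, C2-C4 and O8-C3. C2-S6 drops to a single bond, and C3-C4 goes from the triple bond of the alkyne to the double bond of the product.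

Now I want to know what it costs to get there. How high is the barrier? From which starting point is it counted? How far does the figure move with the method, and what does a solvent do to it?

For the main figure, barriers are counted from the separated molecules; unless something else is named they are given in electronic energy, in the gas phase, at ωB97M-V/def2-TZVP//B3LYP-D3(BJ)/def2-SVP. The calculation places the saddle point at a 17.6 kcal/mol barrier in electronic energy above the separated molecules at ωB97M-V/def2-TZVP//B3LYP-D3(BJ)/def2-SVP in the gas phase.

The same saddle point also carries a 23.4 kcal/mol barrier in electronic energy above the complex of the two partners at ωB97M-V/def2-TZVP//B3LYP-D3(BJ)/def2-SVP in the gas phase. How far apart do the two zeros lie on the geometry's own method? Counted from the complex of the two partners the barrier in electronic energy at B3LYP-D3(BJ)/def2-SVP in the gas phase is 8.9 kcal/mol higher than counted from the separated molecules. Keep basis-set superposition in mind: with a double-zeta basis, partners that sit close use each other's basis functions, so the complex and the saddle point both come out a few kcal/mol too low relative to the separated molecules.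

Next I hold the structures still and change only the method. Keeping the structures of the saddle point and of the minima on both sides as B3LYP-D3(BJ)/def2-SVP gave them, the barrier in electronic energy above the separated molecules in the gas phase is 8.2 kcal/mol at B3LYP-D3(BJ)/def2-SVP, 12.3 kcal/mol at M06-2X/6-31G(d), 19.2 kcal/mol at M06-2X/def2-TZVP, 21.0 kcal/mol at ωB97X-D/def2-TZVP and 17.6 kcal/mol at ωB97M-V/def2-TZVP. Each method can then be set against the one that made the geometries. In electronic energy in the gas phase, the change from B3LYP-D3(BJ)/def2-SVP to M06-2X/6-31G(d)//B3LYP-D3(BJ)/def2-SVP raises the barrier, counted from the separated molecules, by 4.0 kcal/mol. In electronic energy in the gas phase, the change from B3LYP-D3(BJ)/def2-SVP to M06-2X/def2-TZVP//B3LYP-D3(BJ)/def2-SVP raises the barrier, counted from the separated molecules, by 11.0 kcal/mol. In electronic energy in the gas phase, the change from B3LYP-D3(BJ)/def2-SVP to ωB97X-D/def2-TZVP//B3LYP-D3(BJ)/def2-SVP raises the barrier, counted from the separated molecules, by 12.8 kcal/mol.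

One question from above is left. Going from the gas phase to a conductor-like polarizable continuum model of toluene at B3LYP-D3(BJ)/def2-SVP, in electronic energy, raises the barrier, counted from the separated molecules, by 1.7 kcal/mol, and going from the gas phase to the SMD (solvation model based on density) continuum model of toluene at B3LYP-D3(BJ)/def2-SVP, in electronic energy, raises the barrier, counted from the separated molecules, by 1.7 kcal/mol. Going from the gas phase to a conductor-like polarizable continuum model of acetonitrile at B3LYP-D3(BJ)/def2-SVP, in electronic energy, raises the barrier, counted from the separated molecules, by 3.3 kcal/mol, and going from the gas phase to the SMD (solvation model based on density) continuum model of acetonitrile at B3LYP-D3(BJ)/def2-SVP, in electronic energy, raises the barrier, counted from the separated molecules, by 2.7 kcal/mol.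

The step ends at the ring `C[C:3]1=[C:4](Br)[C@H:2](c2ccc(F)cc2)[S:6][O:8]1`, with the bromine still on C4. The path shows a reaction energy of -52.5 kcal/mol in electronic energy between the minima at the two ends of the path at ωB97M-V/def2-TZVP//B3LYP-D3(BJ)/def2-SVP in the gas phase. The calculation also gives a reaction energy of -58.1 kcal/mol in electronic energy between the minima at the two ends of the path at B3LYP-D3(BJ)/def2-SVP in the gas phase.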